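At the reactant end of the path stand two molecules, and the first question is what each brings. One is `C/[N+:4]([O-:1])=[N:3]/C(F)(F)F`. In it N4 carries a methyl group and the oxygen O1, and N4 is double-bonded to N3, which bears the trifluoromethyl group. The other is `CC(=O)[C:2]#[CH:8]`. Here an acetyl group sits on C2, and C2 is triple-bonded to the terminal carbon C8, which carries one hydrogen.

What has to become of them? The product answers that, since it can be read as drawn: `CC(=O)[C:2]1=[CH:8][N:3](C(F)(F)F)[N:4](C)[O:1]1`. O1, N4, N3, C8 and C2 make up a five-membered ring. Two bonds form, N3-C8 and O1-C2. The oxygen ends up on the carbon with the acetyl group, and N3 ends up on the carbon with the hydrogen. N3-N4 drops to a single bond. C8-C2, triple as drawn in the reactant, is double as drawn in the product. The trifluoromethyl group stays on N3, the methyl group on N4 and the acetyl group on C2.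

That leaves the path itself. Where on it does the transition state lie, and how high is it? Do the two new bonds change together or one after the other? Does anything stand between the two ends?

What is there to read on the way? By bond order is meant the Wiberg bond order in the IAO basis, and that number, with the distance, is what to follow for the pairs N3 and C8, O1 and C2. Energies are given in electronic energy at B3LYP-D3(BJ)/def2-SVP in the gas phase, unless something else is named, and a barrier is counted from the complex of the two partners.

Where do the two pairs stand at the opening of the stretch? Look at both at once: at 3% of the stretch of the path in which the bonds change the electronic energy at B3LYP-D3(BJ)/def2-SVP in the gas phase is 12.9 kcal/mol above the complex of the two partners, with N3-C8 at 2.47 Å (bond order 0.07), O1-C2 at 2.55 Å (0.05).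

The next thing to look at is the top of the climb. Where does it lie? The transition state lies at 43% of the stretch of the path in which the bonds change. Judged by how far the bond changes have come, the transition state is early.

How high is that top? The calculation finds a barrier of 24.9 kcal/mol in electronic energy above the complex of the two partners at B3LYP-D3(BJ)/def2-SVP in the gas phase. Beside that stands a barrier of 28.3 kcal/mol in electronic energy above the complex of the two partners at ωB97M-V/def2-TZVP//B3LYP-D3(BJ)/def2-SVP in the gas phase.

Now the two new bonds, each taken by itself: do they change together or one after the other? N3-C8 reaches half of its change at 48% of the stretch of the path in which the bonds change, and O1-C2 reaches half of its change at 60% of that stretch.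

The path then runs on toward the five-membered ring of the product. Does it pause at an intermediate on the way to that ring? In the calculation, the path has a single stage.

One more look at the same two pairs of atoms remains, with the ring closing around them: at 77% of the stretch of the path in which the bonds change the electronic energy at B3LYP-D3(BJ)/def2-SVP in the gas phase is 4.3 kcal/mol above the complex of the two partners, with N3-C8 at 1.57 Å (bond order 0.89), O1-C2 at 1.76 Å (0.74).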